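Two bonds have to be made in `C[CH:3]=[N+:1]=[N-:8].Fc1cc(F)cc(C[C:2]#[CH:4])c1>>C[C@@H:3]1[N:1]=[N:8][CH:4]=[C:2]1Cc1cc(F)cc(F)c1`: C3-C2 forms and N8-C4 forms. No bond is lost outright as drawn. C3-N1 drops to a single bond, and C2-C4 drops from a triple to a double bond. C3 and N8 are the two ends of the diazo unit, C2 and C4 the two alkyne carbons. C3 bears a methyl group and a hydrogen, C4 bears a hydrogen, and C2 bears a methylene link to a difluorophenyl ring. The formal charges on N1 and N8 are gone in the product, where C3, N1, N8, C4 and C2 make up a ring of five atoms.

As drawn, from left to right, this step is a 1,3-dipolar cycloaddition of a diazo compound to an alkyne.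

How high is the pass between these structures? And when one saddle point can be quoted with several numbers, what does each of them refer to?

Read every energy as electronic energy at ωB97M-V/def2-TZVP on geometries from B3LYP-D3(BJ)/def2-SVP in the gas phase unless the sentence names something else, and every barrier as measured from the separated molecules. On that footing, the calculation finds a 13.9 kcal/mol barrier above the separated molecules, in electronic energy at ωB97M-V/def2-TZVP//B3LYP-D3(BJ)/def2-SVP in the gas phase.

Does that figure stay put when the structures stay and only the level of theory changes? Keeping the structures of the saddle point and of the minima on both sides as B3LYP-D3(BJ)/def2-SVP gave them, the barrier in electronic energy above the separated molecules in the gas phase is 10.6 kcal/mol at B3LYP-D3(BJ)/def2-SVP, 13.2 kcal/mol at M06-2X/6-311+G(d,p), 15.7 kcal/mol at M06-2X/def2-TZVP, 13.3 kcal/mol at ωB97X-D/def2-SVP and 13.9 kcal/mol at ωB97M-V/def2-TZVP.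

Each of these can be set against the level that supplied the geometries. With that level as the reference, from B3LYP-D3(BJ)/def2-SVP to M06-2X/6-311+G(d,p)//B3LYP-D3(BJ)/def2-SVP the barrier, counted from the separated molecules, rises by 2.6 kcal/mol; both barriers are in electronic energy in the gas phase. Next, from B3LYP-D3(BJ)/def2-SVP to M06-2X/def2-TZVP//B3LYP-D3(BJ)/def2-SVP the barrier, counted from the separated molecules, rises by 5.1 kcal/mol; both barriers are in electronic energy in the gas phase. For the remaining comparison, from B3LYP-D3(BJ)/def2-SVP to ωB97X-D/def2-SVP//B3LYP-D3(BJ)/def2-SVP the barrier, counted from the separated molecules, rises by 2.7 kcal/mol; both barriers are in electronic energy in the gas phase.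

What happens when a continuum medium is put around the same species? The barrier, counted from the separated molecules, rises by 1.5 kcal/mol on the way from the gas phase into a conductor-like polarizable continuum model of acetonitrile, at B3LYP-D3(BJ)/def2-SVP, in electronic energy. With a second model of that solvent, the barrier, counted from the separated molecules, rises by 1.3 kcal/mol on the way from the gas phase into the SMD (solvation model based on density) continuum model of acetonitrile, at B3LYP-D3(BJ)/def2-SVP, in electronic energy. The other solvent comes next, and here the barrier, counted from the separated molecules, moves by 0.9 kcal/mol, which counts as about the same, on the way from the gas phase into a conductor-like polarizable continuum model of toluene, at B3LYP-D3(BJ)/def2-SVP, in electronic energy. In its second model, the barrier, counted from the separated molecules, rises by 1.1 kcal/mol on the way from the gas phase into the SMD (solvation model based on density) continuum model of toluene, at B3LYP-D3(BJ)/def2-SVP, in electronic energy.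

Where does the step lead once the ring is closed?

The step has a -50.6 kcal/mol reaction energy between the minima at the two ends of the path, in electronic energy at B3LYP-D3(BJ)/def2-SVP in the gas phase.

The path shows a -54.3 kcal/mol reaction energy between the minima at the two ends of the path, in electronic energy at ωB97M-V/def2-TZVP//B3LYP-D3(BJ)/def2-SVP in the gas phase.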